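Two bonds to one hydrogen are at stake in `C[C:9]#[N+:10][CH-:5]/[C:8](C)=[C:6](/c1ccco1)[CH3:7]>>C/[CH:9]=[N:10]/[CH:5]=[C:8](/C)[C:6](c1ccco1)=[CH2:7]`: H7-C7 breaks and H7-C9 forms. The step drawn here, read from left to right, is a [1,6] shift of hydrogen from a methyl group, cis to the dipole on the far carbon of the vinyl group, to the nitrile carbon of a C-vinyl nitrile ylide, giving a 2-azatriene.

Read the two ends side by side. On the left, C9 is the nitrile carbon, bonded to a methyl group and to N10. N10 carries the positive formal charge and C5 the negative one. C7 is a methyl carbon on C6, which also bears the furan ring. C6 is double-bonded to C8, which bears a second methyl group and C5. On the right, C7-C6 rises to a double bond, C6-C8 drops to a single bond, C8-C5 rises to a double bond and C9-N10 drops from a triple to a double bond, and the formal charges are gone. The chain between the two carbons that trade the hydrogen runs through C6, C8, C5 and N10.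

How high is the climb to the saddle point? How far does that figure move with the kind of energy, with the method and with a solvent? Where does the step end up? Several correct numbers belong to one saddle point, and a working chemist has to know which one is being quoted. The convention comes here: unless something else is named, barriers are counted from the minimum at the reactant end of the path and given in electronic energy, in the gas phase, at ωB97M-V/def2-TZVP//B3LYP-D3(BJ)/def2-SVP.

The climb comes to a 12.4 kcal/mol barrier at ωB97M-V/def2-TZVP//B3LYP-D3(BJ)/def2-SVP in the gas phase, in electronic energy, above the minimum at the reactant end of the path. Zero-point energy is the vibrational energy that a molecule keeps even at absolute zero. With that term included, the figure becomes a 10.1 kcal/mol barrier at ωB97M-V/def2-TZVP//B3LYP-D3(BJ)/def2-SVP in the gas phase, in electronic energy with zero-point energy, above the minimum at the reactant end of the path. Moving on to enthalpy, the step shows a 9.4 kcal/mol barrier at ωB97M-V/def2-TZVP//B3LYP-D3(BJ)/def2-SVP in the gas phase, in enthalpy, above the minimum at the reactant end of the path. Free energy then gives an 11.3 kcal/mol barrier at ωB97M-V/def2-TZVP//B3LYP-D3(BJ)/def2-SVP in the gas phase, in free energy (harmonic, 1 atm), above the minimum at the reactant end of the path. Treating the low modes differently gives an 11.0 kcal/mol barrier at ωB97M-V/def2-TZVP//B3LYP-D3(BJ)/def2-SVP in the gas phase, in free energy (low modes after Grimme, 1 atm), above the minimum at the reactant end of the path. Changing the standard state brings an 11.3 kcal/mol barrier at ωB97M-V/def2-TZVP//B3LYP-D3(BJ)/def2-SVP in the gas phase, in free energy (harmonic, 1 M), above the minimum at the reactant end of the path. For the other treatment of the low modes, the same change brings an 11.0 kcal/mol barrier at ωB97M-V/def2-TZVP//B3LYP-D3(BJ)/def2-SVP in the gas phase, in free energy (low modes after Grimme, 1 M), above the minimum at the reactant end of the path.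

Now the method changes. Level after level on the same structures (the saddle point and the minima on both sides, from B3LYP-D3(BJ)/def2-SVP), the barrier in electronic energy above the minimum at the reactant end of the path in the gas phase reads 9.5 kcal/mol at B3LYP-D3(BJ)/def2-SVP, 12.7 kcal/mol at M06-2X/6-311+G(d,p), 7.9 kcal/mol at PBE0-D3(BJ)/def2-SVP, 8.6 kcal/mol at PBE0-D3(BJ)/def2-TZVP and 12.4 kcal/mol at ωB97M-V/def2-TZVP. Three of these figures can be read against the method that produced the geometries. Set against B3LYP-D3(BJ)/def2-SVP, M06-2X/6-311+G(d,p)//B3LYP-D3(BJ)/def2-SVP raises the barrier, counted from the minimum at the reactant end of the path, by 3.2 kcal/mol; both barriers are in electronic energy in the gas phase. On the same reckoning, set against B3LYP-D3(BJ)/def2-SVP, PBE0-D3(BJ)/def2-SVP//B3LYP-D3(BJ)/def2-SVP lowers the barrier, counted from the minimum at the reactant end of the path, by 1.6 kcal/mol; both barriers are in electronic energy in the gas phase. For the third, set against B3LYP-D3(BJ)/def2-SVP, PBE0-D3(BJ)/def2-TZVP//B3LYP-D3(BJ)/def2-SVP moves the barrier, counted from the minimum at the reactant end of the path, by 0.9 kcal/mol: the two values count as about the same; both barriers are in electronic energy in the gas phase.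

One more change remains for the barrier. For the first solvent, going from the gas phase to a conductor-like polarizable continuum model of acetonitrile at B3LYP-D3(BJ)/def2-SVP, in electronic energy, moves the barrier, counted from the minimum at the reactant end of the path, by 0.7 kcal/mol: the two values count as about the same, and going from the gas phase to the SMD (solvation model based on density) continuum model of acetonitrile at B3LYP-D3(BJ)/def2-SVP, in electronic energy, raises the barrier, counted from the minimum at the reactant end of the path, by 1.2 kcal/mol. For the second, going from the gas phase to a conductor-like polarizable continuum model of toluene at B3LYP-D3(BJ)/def2-SVP, in electronic energy, moves the barrier, counted from the minimum at the reactant end of the path, by 0.4 kcal/mol: the two values count as about the same, and going from the gas phase to the SMD (solvation model based on density) continuum model of toluene at B3LYP-D3(BJ)/def2-SVP, in electronic energy, moves the barrier, counted from the minimum at the reactant end of the path, by 0.9 kcal/mol: the two values count as about the same.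

That leaves the far end of the path. The step has a -20.1 kcal/mol reaction energy at B3LYP-D3(BJ)/def2-SVP in the gas phase, in electronic energy, between the minima at the two ends of the path. It also has a -27.1 kcal/mol reaction energy at ωB97M-V/def2-TZVP//B3LYP-D3(BJ)/def2-SVP in the gas phase, in electronic energy, between the minima at the two ends of the path.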